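`C[Si](C)(C)C/[CH:4]=[CH:5]\[CH2:9][N:1]=[N+:3]=[N-:2]`

A trimethylsilylmethyl group sits on C4 and an azide group on C9, bound through N1, in the reaction as drawn: `C[Si](C)(C)C/[CH:4]=[CH:5]\[CH2:9][N:1]=[N+:3]=[N-:2]>>C[Si](C)(C)C[C@@H:4]([CH:5]=[CH2:9])[N:2]=[N+:3]=[N-:1]`. The step drawn here, read from left to right, is a [3,3]-sigmatropic shift of an allylic azide (Winstein rearrangement). The reactant is an open-chain molecule whose C4-C5 double bond carries its two substituents cis, with one hydrogen on each of these carbons. C9 is a methylene carbon between C5 and the azide group, whose three nitrogens run N1, N3, N2: N3 is the central atom with the formal positive charge, and N2 is the terminal atom with the formal negative charge. The three carbons C4, C5 and C9 form the allyl unit, and C4 and C9 are its two ends. N1-C9 breaks and N2-C4 forms. C5-C4 drops to a single bond, and C9-C5 rises to a double bond. The product is an isomer of the reactant: C4 is now a stereocentre bearing hydrogen, the trimethylsilylmethyl group, a terminal vinyl group and the azide group through N2, and the formal negative charge stands on N1. On geometries from B3LYP-D3(BJ)/def2-SVP throughout: electronic energies in the gas phase, with barriers from the reactant at its lowest located minimum. +2.0 kcal/mol: by so much this step's barrier moves from B3LYP-D3(BJ)/def2-SVP, 24.0 kcal/mol, to ωB97M-V/def2-TZVP, 26.0 kcal/mol. Of its class 71 steps are computed alike: for them that move has a median of +2.5 kcal/mol, and eight of ten lie between +2.1 kcal/mol and +3.3 kcal/mol: this step lies under the lower end of that span. The barrier at B3LYP-D3(BJ)/def2-SVP with the class's median added came within 0.8 kcal/mol of the barrier at ωB97M-V/def2-TZVP in eight of ten or more of these steps: allow for as much on a next step of the class. This step's own barriers, 24.0 kcal/mol at B3LYP-D3(BJ)/def2-SVP and 26.0 kcal/mol at ωB97M-V/def2-TZVP, differ by 2.0 kcal/mol; with the median added the sum reads 26.5 kcal/mol and misses by 0.5 kcal/mol: within the allowance; that allowance is the span's longer side from the median: a step can lie beyond the end nearer the median and within the allowance. This step is not among the 71 steps counted.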